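Notes to self: what "the barrier" means for one saddle point.

Bonds to settle in `CC(C)(CC#N)[C:6]#[CH:4].C1CO[BH:8]O1>>CC(C)(CC#N)/[CH:6]=[CH:4]/[B:8]1OCCO1`: C4-B8 forms, C6-H8 forms, and B8-H8 breaks. That makes two bonds made and one broken, all in the same step. On the left, C4 and C6 are joined by a triple bond. C4 is the terminal carbon with its own hydrogen, and C6 is attached to a carbon bearing two methyl groups and a cyanomethyl arm. The borane is a five-membered ring of boron, two oxygens and two carbons. In that partner, B8 carries H8. On the right, C4 and C6 are joined by a double bond, B8 is bonded to C4, and the former H8 is bonded to C6. The cyano group is drawn unchanged on both sides.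

The step drawn here, read from left to right, is a hydroboration of an alkyne by a free monomeric borane, boron and hydrogen adding to one side over four centres.

Questions to keep in front of me: How high is the saddle point above the starting molecules? How far does that number move from one kind of energy to the next? How far does it move from one method to another? And where does the step end up?

I need a convention before I write down any energy. Unless something else is named, barriers are counted from the separated molecules and given in electronic energy, in the gas phase, at ωB97M-V/def2-TZVP//B3LYP-D3(BJ)/def2-SVP.

Start with the bare electronic energy, where the calculation gives a barrier of 31.9 kcal/mol at ωB97M-V/def2-TZVP//B3LYP-D3(BJ)/def2-SVP in the gas phase, in electronic energy, above the separated molecules.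

Now go up the ladder of energy kinds, keeping the same saddle point throughout. Zero-point energy is the vibrational energy that a molecule still holds in its lowest quantum state. With that term included, the step has a barrier of 31.7 kcal/mol at ωB97M-V/def2-TZVP//B3LYP-D3(BJ)/def2-SVP in the gas phase, in electronic energy with zero-point energy, above the separated molecules. Enthalpy is the next rung, with a barrier of 31.3 kcal/mol at ωB97M-V/def2-TZVP//B3LYP-D3(BJ)/def2-SVP in the gas phase, in enthalpy, above the separated molecules. Free energy comes after it, and here the calculation puts the step at a barrier of 44.0 kcal/mol at ωB97M-V/def2-TZVP//B3LYP-D3(BJ)/def2-SVP in the gas phase, in free energy (harmonic, 1 atm), above the separated molecules. A different treatment of the low modes brings a barrier of 44.7 kcal/mol at ωB97M-V/def2-TZVP//B3LYP-D3(BJ)/def2-SVP in the gas phase, in free energy (low modes after Grimme, 1 atm), above the separated molecules. The standard state is the last thing to switch, and the harmonic treatment then has a barrier of 42.1 kcal/mol at ωB97M-V/def2-TZVP//B3LYP-D3(BJ)/def2-SVP in the gas phase, in free energy (harmonic, 1 M), above the separated molecules. The same switch with the other treatment of the low modes leaves a barrier of 42.8 kcal/mol at ωB97M-V/def2-TZVP//B3LYP-D3(BJ)/def2-SVP in the gas phase, in free energy (low modes after Grimme, 1 M), above the separated molecules.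

Next question: what happens when the geometries stay fixed and only the method for the energy changes? Keeping the structures of the saddle point and of the minima on both sides as B3LYP-D3(BJ)/def2-SVP gave them, the barrier in electronic energy above the separated molecules in the gas phase is 30.0 kcal/mol at B3LYP-D3(BJ)/def2-SVP, 34.9 kcal/mol at B3LYP-D3(BJ)/def2-TZVP, 32.6 kcal/mol at M06-2X/6-311+G(d,p), 31.8 kcal/mol at ωB97X-D/6-311+G(d,p) and 31.9 kcal/mol at ωB97M-V/def2-TZVP.

I also want each one written against the method that made the geometries. For the first comparison, with B3LYP-D3(BJ)/def2-SVP as the reference, B3LYP-D3(BJ)/def2-TZVP//B3LYP-D3(BJ)/def2-SVP gives a barrier, counted from the separated molecules, that is 4.9 kcal/mol higher, in electronic energy in the gas phase. For the second, with B3LYP-D3(BJ)/def2-SVP as the reference, M06-2X/6-311+G(d,p)//B3LYP-D3(BJ)/def2-SVP gives a barrier, counted from the separated molecules, that is 2.6 kcal/mol higher, in electronic energy in the gas phase. For the third, with B3LYP-D3(BJ)/def2-SVP as the reference, ωB97X-D/6-311+G(d,p)//B3LYP-D3(BJ)/def2-SVP gives a barrier, counted from the separated molecules, that is 1.8 kcal/mol higher, in electronic energy in the gas phase.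

Last, the far end of the path, where the product is `CC(C)(/C=C/B1OCCO1)CC#N`.

The step ends on a reaction energy of -44.4 kcal/mol at ωB97M-V/def2-TZVP//B3LYP-D3(BJ)/def2-SVP in the gas phase, in electronic energy, between the minima at the two ends of the path.

It also shows a reaction energy of -45.8 kcal/mol at B3LYP-D3(BJ)/def2-SVP in the gas phase, in electronic energy, between the minima at the two ends of the path.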